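How high is the barrier to turning the aryl ring past the thiouracil ring in this molecule?

`[nH]1c([n:4]([CH2:7]C(=O)N)[c:5](-[c:1]2[c:10]([O:9]C)cc(c[cH:3]2)OC)[cH:6]c1=O)=S`

The drawing joins a dimethoxyphenyl ring at C1 to a thiouracil ring at C5, and the turning happens at C5-C1, the bond between them. The source of the structures and energies is a neural network potential, OrbMol v2. Next to the axis, N4 bears a methylene carbon, C6 bears a hydrogen, C10 bears a methoxy group and C3 bears a hydrogen. What happens here is the passage of two linked aromatic rings through one plane. In the flat form N4 lines up with C3, and C6 with C10. A second flat form, N4 beside C10, was left out.

Working from the drawing alone, the forecaster saw that each ring had a crowded edge and an open one. The methylene on N4 carried the amide and was pinned against the neighbouring thiocarbonyl, so it could not lean away from the aryl ring. The forecaster judged the contact of H6 with O9 mild, perhaps even slightly attractive with the methoxy group turned away, and placed the real cost where the methylene straddled the plane and its hydrogens, H7 among them, pressed on H3. With that methylene buttressed, the rings had to bend and the central bond had to stretch, while some conjugation regained between the rings offset a little of the strain. The forecaster then took a biaryl with a single ortho group on each ring, passing those groups on opposite sides, as the model and raised its value slightly for the buttressing. For the start the forecaster pictured a strongly twisted molecule, short of perpendicular, held at a slight tilt by some conjugation and by contacts between the amide and the methoxy group.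

Here is what the calculation found. The potential approximates ωB97M-V with def2-TZVPD. Take the overall shape first. The angle between the two ring planes moves from about 70° through 11° in the transition state to about 75°. For the twist at the start the guess, 70°, equals what was computed. The contacts at the ring edges come next. At the saddle point, where N4 meets C3, H7···H3 is down to 1.94 Å. Where C6 passes C10, the nearest approach is H6···O9 at 1.96 Å. The ring junction completes the geometry. At the transition state C5-C1 reads 1.50 Å; it is 1.48 Å in the form it leaves and 1.48 Å in the form it reaches. The angle C5-C1-C3 passes from 121° through 123° in the transition state to 120°. The dihedral angle N4-C5-C1-C10 measures 165° at the saddle point. Now the energy. Energies are gas-phase electronic energy, measured from the first minimum. The computation gives a barrier of 19.5 kcal/mol. A single starting conformer underlies the barrier. For the barrier the guess was 9.5 kcal/mol, 10.0 kcal/mol too low. The second minimum sits 1.6 kcal/mol above the first. That leaves a return barrier of 17.9 kcal/mol.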